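First look, through the forecaster's eyes: `COC(=O)[c:8]1o[cH:6][cH:4][cH:2]1.Fc1cccc([CH:7]=[O:5])c1>>COC(=O)[C@@:8]12O[C@@H:6]([CH:4]=[CH:2]1)[O:5][C@@H:7]2c1cccc(F)c1`. The forecaster thought straight away of the ring: it would have to surrender its stabilisation. As drawn, from left to right, this step is a hetero-Diels-Alder reaction of a diene with a heterodienophile. Partner A is `COC(=O)[c:8]1[cH:2][cH:4][cH:6]o1`, which bears C2, C4, C6 and C8, and partner B is `[O:5]=[CH:7]c1cccc(F)c1`, which bears O5 and C7.

I read the drawing before anything else. C8 carries the ester group. C6 carries only hydrogen. The ring oxygen stays bonded to both of them and ends up as a one-atom bridge. Two bonds form: C8-C7 and C6-O5. C7-O5 drops to a single bond. C8-C2 and C4-C6 drop to single bonds too, and C2-C4 rises to a double bond. The path in question is the exo one. That settles who connects to whom.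

Now the reasoning from the structures alone. The forecaster judged the carbonyl group a poor two-atom partner because its pi bond is strong and polarized. The forecaster reasoned that C6 would be the electrophilic end of the diene. It reasoned that O5 would be the nucleophilic end of the other partner. The carbon-oxygen bond should therefore be the tighter of the two new contacts. The carbon-carbon contact should stay longer because C8 and C7 both carry substituents. The forecaster expected the lost ring stabilisation and the unactivated partners to push the barrier up. It expected a late transition state because the step should be close to thermoneutral or uphill.

I go to the computed saddle point now, one item at a time. It has a single imaginary frequency of 582i cm-1. I start with the carbon-carbon contact, which shows C8-C7 measuring 2.00 Å at the transition state. The forecast of 2.32 Å for C8-C7 turned out 0.32 Å too long. Then the carbon-oxygen contact, with C6-O5 measuring 1.78 Å. The forecast of 1.98 Å for C6-O5 turned out 0.20 Å too long.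

Next I ask how far the bonds have come. By bond order is meant the Wiberg bond order in the IAO basis, by charge the IAO charge, at B3LYP-D3(BJ)/def2-SVP. The new bonds stand at C8-C7 with a bond order of 0.51 at the transition state and C6-O5 with a bond order of 0.53. Around the old ring I find C2-C4 with a bond order of 1.68, C8-C2 with a bond order of 1.16 and C4-C6 with a bond order of 1.15. The carbonyl bond has C7-O5 with a bond order of 1.28. The two forming bonds have made 58% of their change in bond order on average. The path has a single stage. The blind forecast that the transition state would be late does not hold: the transition state is central.

What moves between the partners? Partner A has given up 0.22 e of charge at the transition state. On the other side, partner B has taken up 0.22 e of charge at the transition state. I check the frontier orbitals next. Partner A has the HOMO of partner A at -6.8 eV at B3LYP-D3(BJ)/def2-SVP, and partner B has the LUMO of partner B at -2.1 eV at B3LYP-D3(BJ)/def2-SVP. Comparing the two pairings, the gap from the HOMO of partner B to the LUMO of partner A at B3LYP-D3(BJ)/def2-SVP, 6.0 eV, is larger than the gap from the HOMO of partner A to the LUMO of partner B at B3LYP-D3(BJ)/def2-SVP, 4.6 eV.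

Energy is the last thing I need. Here the level is ωB97M-V/def2-TZVP//B3LYP-D3(BJ)/def2-SVP in the gas phase, energies are told in electronic energy and a barrier is measured from the separated molecules, save where something else is named. I begin with the cost of reshaping each partner and what the contact pays back. The 33.8 kcal/mol of electronic energy to distort partner A, the 17.2 kcal/mol of electronic energy to distort partner B and the electronic interaction energy of -27.4 kcal/mol between them add up to the barrier of 23.6 kcal/mol in electronic energy above the separated molecules at B3LYP-D3(BJ)/def2-SVP in the gas phase. The far end of the step comes next, with a 5.1 kcal/mol reaction energy between the separate, relaxed molecules of the two sides, in electronic energy at ωB97M-V/def2-TZVP//B3LYP-D3(BJ)/def2-SVP in the gas phase. That leaves the height of the climb. Keeping the structures of the saddle point and of the minima on both sides as B3LYP-D3(BJ)/def2-SVP gave them, the barrier in electronic energy above the separated molecules in the gas phase is 23.6 kcal/mol at B3LYP-D3(BJ)/def2-SVP, 23.0 kcal/mol at B3LYP-D3(BJ)/6-31G(d), 28.3 kcal/mol at B3LYP-D3(BJ)/def2-TZVP, 22.9 kcal/mol at M06-2X/6-311+G(d,p) and 23.8 kcal/mol at ωB97M-V/def2-TZVP. The blind forecast of 34.0 kcal/mol for the barrier in electronic energy above the separated molecules at ωB97M-V/def2-TZVP//B3LYP-D3(BJ)/def2-SVP in the gas phase turned out 10.2 kcal/mol too high.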